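Let us start with the step as we draw it on the board: `C[n:9]1[n:4][n:2][c:6](-c2ccccc2-c2cccc(Cl)c2)[n:1]1>>C[N-:9][N+:1]#[C:6]c1ccccc1-c1cccc(Cl)c1.[N:4]#[N:2]`. At first sight the forecaster thought of the ring, and it reasoned that giving up an intact five-membered ring would be what the step pays for.

Let us read the drawing slowly with that in mind. The ring holds four nitrogens and one carbon, and it runs N9, N4, N2, C6, N1 and back to N9. N9 carries the methyl group. C6 carries a phenyl ring, and the neighbouring position of that phenyl ring bears a chlorophenyl group. As drawn, two bonds break, C6-N2 and N9-N4. On the right of the arrow, N4 and N2 stand alone as a triple-bonded pair. What stays behind is an open chain: the methyl group on N9, then N1, then C6 with its biaryl group. In that chain N9 has a formal negative charge, N1 has a formal positive charge, and N1 is triply bonded to C6. The step drawn here, read from left to right, is a loss of dinitrogen from a 2,5-disubstituted tetrazole to a nitrile imine.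

We have three questions to take up: how high, how long, and where on the path. The forecaster pictured two bonds with partial double character that would have to stretch. That stretching should be the main cost of the barrier. The biaryl group on C6 should spread the carbenoid character developing there, and that should lower the barrier somewhat.

The forecaster expected the step to cost energy overall. It reasoned that a ring would be traded for two less stabilised fragments. A transition state on such a step should resemble the products. Both breaking bonds were expected to stand past the midpoint between ring bond and separated fragments. The forecaster concluded that the transition state would be late. The forecaster argued that C6-N2 should stretch the further of the two. Carbon should rehybridise readily toward the linear nitrile carbon, and the aryl group should stabilise that end. N9 should take on negative charge only gradually, and that should keep N9-N4 the shorter.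

Now we turn to the calculation, and we take the carbon-nitrogen bond to begin with. The optimised ring has C6-N2 at 1.36 Å at the reactant end of the path. Then comes C6-N2 at 1.80 Å at the transition state, and the forecast of 2.10 Å for C6-N2 came out 0.30 Å too long.

We do the same for the nitrogen-nitrogen bond. The ring has N9-N4 at 1.33 Å at the reactant end of the path. Next to it on the board we write N9-N4 at 2.15 Å at the transition state. The forecast of 1.90 Å for N9-N4 came out 0.25 Å too short. The guess that C6-N2 would stretch the further does not hold: N9-N4 is the more stretched bond.

How high is the climb to that structure? Unless something else is named, an energy here is an electronic energy at ωB97M-V/def2-TZVP on geometries from B3LYP-D3(BJ)/def2-SVP in the gas phase, and a barrier is counted from the minimum at the reactant end of the path. The climb comes out as a 50.6 kcal/mol barrier in electronic energy above the minimum at the reactant end of the path at ωB97M-V/def2-TZVP//B3LYP-D3(BJ)/def2-SVP in the gas phase. The blind forecast of 41.0 kcal/mol for the barrier in electronic energy above the minimum at the reactant end of the path at ωB97M-V/def2-TZVP//B3LYP-D3(BJ)/def2-SVP in the gas phase came out 9.6 kcal/mol too low. For the step as a whole, we write down a reaction energy of 23.9 kcal/mol in electronic energy between the minima at the two ends of the path at ωB97M-V/def2-TZVP//B3LYP-D3(BJ)/def2-SVP in the gas phase.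

That leaves the third question, where on the path the saddle point stands. The path runs in one stage. To go on we need a scale for the bonds: the bond orders are of Wiberg's kind, in the IAO basis and the charges are IAO charges, at B3LYP-D3(BJ)/def2-SVP. The two bonds that break appear as C6-N2 with a bond order of 0.52 at the transition state and N9-N4 with a bond order of 0.34. Beside them we read C6-N1 with a bond order of 1.84 and N4-N2 with a bond order of 2.51. How far have the two breaking bonds come? C6-N2 has covered 61% of the way to its product bond order, and N9-N4 has covered 75% of the way to its product bond order. On average the two breaking bonds stand at 68% of their change in bond order. The blind forecast that the transition state would be late holds: this is a late transition state.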